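In `COc1cc[n:9]cc1.C[C@@:4]1(C(F)(F)F)[O:7][O:3]1>>COc1cc[n+:9]([O-:7])cc1.C[C:4](C(F)(F)F)=[O:3]` one bond has to be made and two have to be broken: N9-O7 forms, O7-O3 breaks and O7-C4 breaks. O3-C4 rises to a double bond. In the product N9 carries a formal positive charge and O7 a formal negative one. C4 keeps its methyl group and its trifluoromethyl group. The dioxirane `CC1(C(F)(F)F)OO1` is a three-membered ring, and that ring is gone on the right-hand side. The step drawn here, read from left to right, is an oxidation of a pyridine at nitrogen to its N-oxide by a dioxirane.

How high is the saddle point of this step? And when someone names "the barrier", which kind of energy and which zero are meant? Unless something else is named, an energy here is an electronic energy at ωB97M-V/def2-TZVP on geometries from B3LYP-D3(BJ)/def2-SVP in the gas phase and a barrier is counted from the separated molecules. On that footing the step has a barrier of 11.8 kcal/mol in electronic energy above the separated molecules at ωB97M-V/def2-TZVP//B3LYP-D3(BJ)/def2-SVP in the gas phase.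

What becomes of that number when the bare electronic energy gives way to other kinds of energy? Zero-point energy is the vibrational energy that a molecule keeps in its vibrational ground state. Taken into the count, it leaves the step with a barrier of 12.0 kcal/mol in electronic energy with zero-point energy above the separated molecules at ωB97M-V/def2-TZVP//B3LYP-D3(BJ)/def2-SVP in the gas phase. The barrier, counted from the separated molecules, moves by 0.2 kcal/mol when electronic energy with zero-point energy takes the place of electronic energy at B3LYP-D3(BJ)/def2-SVP in the gas phase: the two values count as about the same.

And enthalpy? The calculation places the saddle point at a barrier of 12.0 kcal/mol in enthalpy above the separated molecules at ωB97M-V/def2-TZVP//B3LYP-D3(BJ)/def2-SVP in the gas phase.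

Where does free energy put it? In the harmonic form the step has a barrier of 24.1 kcal/mol in free energy (harmonic, 1 atm) above the separated molecules at ωB97M-V/def2-TZVP//B3LYP-D3(BJ)/def2-SVP in the gas phase. The barrier, counted from the separated molecules, rises by 12.3 kcal/mol when free energy (harmonic, 1 atm) takes the place of electronic energy at B3LYP-D3(BJ)/def2-SVP in the gas phase.

Does the treatment of the low modes move that figure? Here the step stands at a barrier of 25.3 kcal/mol in free energy (low modes after Grimme, 1 atm) above the separated molecules at ωB97M-V/def2-TZVP//B3LYP-D3(BJ)/def2-SVP in the gas phase.

One choice is still open within free energy, the standard state. What does it do? The two free energies at the other standard state come out as a barrier of 22.2 kcal/mol in free energy (harmonic, 1 M) above the separated molecules at ωB97M-V/def2-TZVP//B3LYP-D3(BJ)/def2-SVP in the gas phase and a barrier of 23.4 kcal/mol in free energy (low modes after Grimme, 1 M) above the separated molecules at ωB97M-V/def2-TZVP//B3LYP-D3(BJ)/def2-SVP in the gas phase.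

So far every count has started from the separated molecules. The two partners also form a complex, the minimum at the reactant end of the path, and that minimum is a starting point of its own. What does the count look like from there? The climb to the saddle point comes out as a barrier of 17.3 kcal/mol in electronic energy above the complex of the two partners at ωB97M-V/def2-TZVP//B3LYP-D3(BJ)/def2-SVP in the gas phase. Does the choice of standard state reach this count? The calculation has a barrier of 18.3 kcal/mol in free energy (low modes after Grimme, 1 atm) above the complex of the two partners at ωB97M-V/def2-TZVP//B3LYP-D3(BJ)/def2-SVP in the gas phase and a barrier of 18.3 kcal/mol in free energy (low modes after Grimme, 1 M) above the complex of the two partners at ωB97M-V/def2-TZVP//B3LYP-D3(BJ)/def2-SVP in the gas phase.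

How far apart do the two zeros lie? Counted from the complex of the two partners the barrier in electronic energy at B3LYP-D3(BJ)/def2-SVP in the gas phase is 8.3 kcal/mol higher than counted from the separated molecules. The depth of the complex is no sharp number here: in a double-zeta basis close partners borrow each other's basis functions, and that lowers both the complex and the transition state by a few kcal/mol against the separated molecules.

Where does the step lead? The path ends with a -37.5 kcal/mol reaction energy in electronic energy between the minima at the two ends of the path at B3LYP-D3(BJ)/def2-SVP in the gas phase. The calculation also shows a -31.7 kcal/mol reaction energy in electronic energy between the minima at the two ends of the path at ωB97M-V/def2-TZVP//B3LYP-D3(BJ)/def2-SVP in the gas phase.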